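Start with what is drawn. The reactant `COc1ccc([C:7]2=[CH:1][CH2:2][C:6](=[O:5])[C@@H:9]2C)cc1` is a cyclic ketone with a five-membered ring. The carbonyl carbon C6 carries O5 and sits between two ring carbons. One is the methylene carbon C2. The other is C9, which bears a methyl group. C9 is joined to C7, which carries a para-methoxyphenyl group and is drawn with a double bond to C1.

What goes and what stays? The step as drawn is `COc1ccc([C:7]2=[CH:1][CH2:2][C:6](=[O:5])[C@@H:9]2C)cc1>>COc1ccc(/[C:7]([CH:1]=[CH2:2])=[CH:9]/C)cc1.[C-:6]#[O+:5]`. As drawn, from left to right, this step is a cheletropic loss of carbon monoxide from a cyclic ketone to a diene. C2-C6 and C9-C6 break, and C6 leaves with O5. In the drawn structures C2-C1 rises to a double bond, C7-C9 rises to a double bond, and C1-C7 drops to a single bond.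

Which of the two breaking bonds should go first? The forecaster reasoned that stretching C9-C6 would build up electron density at C9, and mistakenly thought it would spread through C7 into the aryl ring; C7 is the middle carbon of the allyl unit, so it would spread to C1 instead. In the forecaster's view, the methyl group on C9 should add its support. Stretching C2-C6 would place that character on an unsubstituted methylene carbon, which the forecaster wrongly took to have no such help: it is C2 that would be conjugated with the aryl ring, through C1 and C7. From those premises the forecaster therefore expected C9-C6 to lengthen first and C2-C6 to go subsequently.

What should the climb cost, and what shape should the path have? The forecaster reasoned that two carbon-carbon bonds would have to be broken, with only one new pi bond and a strengthened carbon-oxygen bond to compensate. The forecaster expected a central transition state on a path that would rise and fall in one stage.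

Now the calculation. Unless something else is named, an energy here is an electronic energy at B3LYP-D3(BJ)/def2-SVP in the gas phase, and a barrier is counted from the minimum at the reactant end of the path. The bond orders are of Wiberg's kind, in the IAO basis. Look at C2-C6 and C9-C6: 26% into the stretch of the path in which the bonds change, the electronic energy at B3LYP-D3(BJ)/def2-SVP in the gas phase stands at 42.5 kcal/mol above the minimum at the reactant end of the path; C2-C6 is 1.99 Å long (bond order 0.68), C9-C6 is 1.67 Å long (0.84).

Where does the transition state lie? The transition state comes at 55% of the stretch of the path in which the bonds change. The blind forecast that the transition state would be central holds: judged by how far the bond changes have come, the transition state is central.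

How high is the saddle point? It carries a barrier of 58.3 kcal/mol in electronic energy above the minimum at the reactant end of the path at B3LYP-D3(BJ)/def2-SVP in the gas phase. Beside it stands a barrier of 60.7 kcal/mol in electronic energy above the minimum at the reactant end of the path at ωB97M-V/def2-TZVP//B3LYP-D3(BJ)/def2-SVP in the gas phase. On the height of the climb, the blind forecast of 45.0 kcal/mol for the barrier in electronic energy above the minimum at the reactant end of the path at B3LYP-D3(BJ)/def2-SVP in the gas phase lies 13.3 kcal/mol under the calculated value.

Which of the two bonds has come further at the transition state? At the transition state, C2-C6 is further along than C9-C6. C2-C6 reaches half of its change at 42% of the stretch of the path in which the bonds change, and C9-C6 reaches half of its change at 54% of that stretch. As to the sequence, the blind forecast that C9-C6 would change before C2-C6 along the path has the numbers leaning against it: they put C2-C6 ahead, though not by enough on every measure for a firm call.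

How do the bonds move along the path as a whole? The forecast that the path would run in one stage holds: along the path the bonds change in one stage.

The same two bonds, C2-C6 and C9-C6, come back on the other side of the saddle point: 75% into the stretch of the path in which the bonds change, the electronic energy at B3LYP-D3(BJ)/def2-SVP in the gas phase stands at 52.7 kcal/mol above the minimum at the reactant end of the path; C2-C6 is 2.50 Å long (bond order 0.13), C9-C6 is 2.26 Å long (0.20). The point at 75% of that stretch is not the path's end: its energy stands 21.1 kcal/mol above the minimum at the product end of the path. Overall the calculation gives a 31.6 kcal/mol reaction energy in electronic energy between the minima at the two ends of the path at B3LYP-D3(BJ)/def2-SVP in the gas phase.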